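Rings first. In `c1cc(c2ccccc2c1)OCCCc1c([nH][c:7]2[c:1]([cH:2]ccc12)-[c:3]1[c:5](n[nH][c:8]1C)[CH3:6])C(O)=O`, compound P, a five-membered aromatic ring with adjacent nitrogens hangs on the benzene ring of an indole by the single bond C3-C1. A propyl chain runs from the pyrrole ring of the indole to a naphthyl ether, and a carboxylic acid sits beside the ring nitrogen. In `c1(C(F)(F)F)cc(ccc1C#N)N1c2cc[cH:12][c:15]([c:16]2CCC1)-[c:11]1[c:9](on[c:13]1[CH3:10])C`, compound Q, a five-membered aromatic ring with adjacent oxygen and nitrogen hangs on the benzene ring of a tetrahydroquinoline by the single bond C11-C15. The ring nitrogen of that unit carries a phenyl ring with a cyano group and a trifluoromethyl group.

I see one pattern at both bonds: a five-membered aromatic ring on a benzene ring that is fused to a further ring. In each the step is the passage of two linked aromatic rings through a common plane. I see the difference at the fused side: C7 sits in a five-membered ring and carries nitrogen, while C16 sits in a six-membered ring and carries a methylene carbon. Structures and energies come from OrbMol v2, a neural network potential. I take compound P first and go round its bond atom by atom. Of the four atoms beside the axis of compound P, C5 bears a methyl group, C8 bears a methyl group, C7 belongs to a fused ring and C2 bears a hydrogen. At the saddle point C5 of compound P faces C2 and C8 faces C7. The twist about C3-C1 of compound P moves from about 50° through 4° at the saddle to about 55°. At the saddle point, where C5 of compound P meets C2, H6···H2 is down to 2.00 Å. Now I trace the same motion in compound Q, with the five-membered ring swinging past the benzene ring. Of the four atoms beside the axis of compound Q, C9 bears a methyl group, C13 bears a methyl group, C12 bears a hydrogen and C16 belongs to a fused ring. At the transition state C13 of compound Q faces C12 and C9 faces C16. The twist of one ring against the other of compound Q moves from about 60° through 10° in the transition state to about 70°. Where C13 of compound Q passes C12, H10···H12 closes to 1.96 Å in the transition state.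

I leave the geometry and turn to the numbers. The potential was built to copy ωB97M-V/def2-TZVPD. I want the energies now, and I fix their footing first. Numbers mean gas-phase electronic energy, measured from the starting minimum. I read off a 10.2 kcal/mol barrier for compound P and a climb of 16.9 kcal/mol to the saddle point for compound Q. A single starting conformer stands behind each barrier. Counted from the start, the final form of compound P is 2.3 kcal/mol higher. The end of compound Q lies at 0.6 kcal/mol against the start, which counts as level. Each molecule has a single located transition state here, and others may exist. I set the barriers side by side. From compound P to compound Q the barrier goes up by 6.7 kcal/mol. I look back at the outer groups: an acid and a naphthyl ether in compound P, a phenyl ring with a cyano group in compound Q. These are different molecules, so a gap in barrier need not come from the axis alone.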